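`O=S(=O)(c1ccccc1)[N:4]=[N+:6]=[N-:9].C[C:2]#[C:1]Br`

Two bonds have to be made in this step, N4-C1 and N9-C2, and the drawing shows none that breaks: `O=S(=O)(c1ccccc1)[N:4]=[N+:6]=[N-:9].C[C:2]#[C:1]Br>>C[c:2]1[n:9][n:6][n:4](S(=O)(=O)c2ccccc2)[c:1]1Br`.

On the left stand two separate molecules. In `[N-:9]=[N+:6]=[N:4]S(=O)(=O)c1ccccc1` the three nitrogens N4, N6 and N9 form a chain. N4, at one end, carries the sulfonyl group with its phenyl ring, and N9, at the other end, carries no substituent. N4-N6 and N6-N9 are drawn as double bonds, with a formal positive charge on N6 and a formal negative charge on N9. In `C[C:2]#[C:1]Br` the triple bond C1-C2 joins two carbons, C1 carrying the bromine and C2 the methyl group.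

On the right stands one molecule, `C[c:2]1[n:9][n:6][n:4](S(=O)(=O)c2ccccc2)[c:1]1Br`, with a ring of five atoms. The ring runs through N4, N6, N9, C2 and C1 and back to N4. The sulfonyl group stays on N4, the bromine on C1 and the methyl group on C2. Which atom goes to which is fixed by the drawing: the end of the chain with the sulfonyl group, N4, meets the carbon with the bromine, C1, and the unsubstituted end, N9, meets the carbon with the methyl group, C2. C1-C2 remains a link between its two atoms, now as a ring bond, and so do N4-N6 and N6-N9.

As drawn, from left to right, this step is a 1,3-dipolar cycloaddition of an azide to an alkyne.

With the atoms named, the path can be followed from the reactant end. The level is B3LYP-D3(BJ)/def2-SVP in the gas phase and the energies are given in electronic energy, unless something else is named; a barrier is counted from the complex of the two partners. By bond order is meant the Wiberg bond order in the IAO basis, by charge the IAO charge.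

The four atoms to look at are N4 and C1, N9 and C2, the ends of the two new bonds. In the calculation, 26% into the stretch of the path in which the bonds change, the electronic energy at B3LYP-D3(BJ)/def2-SVP in the gas phase stands at 24.2 kcal/mol above the complex of the two partners; N4-C1 is 2.28 Å long (bond order 0.21), N9-C2 is 2.20 Å long (0.26).

Where does the transition state lie? Computed along the path, the transition state comes at 29% of the stretch of the path in which the bonds change.

How high does that transition state stand? The calculation finds a barrier in electronic energy above the complex of the two partners at B3LYP-D3(BJ)/def2-SVP in the gas phase that comes to 24.4 kcal/mol. Beside it stands a barrier in electronic energy above the complex of the two partners at ωB97M-V/def2-TZVP//B3LYP-D3(BJ)/def2-SVP in the gas phase that comes to 28.3 kcal/mol.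

How far have the two forming bonds come at the transition state? By the computed bond orders, the two forming bonds have made 22% of their change in bond order at the transition state, on average: by that measure (under 40% early, over 60% late) it is early; where it lies on the way, in per cent of the stretch, is another measure. The path has a single stage.

On the descent the bonds to look at are again N4-C1 and N9-C2. 99% into the stretch of the path in which the bonds change, the electronic energy at B3LYP-D3(BJ)/def2-SVP in the gas phase stands at 38.8 kcal/mol below the complex of the two partners; N4-C1 is 1.48 Å long (bond order 1.12), N9-C2 is 1.40 Å long (1.24).

At 99% of that stretch the path is not yet at its end: the energy there lies 18.6 kcal/mol above the minimum at the product end of the path. The calculation gives a reaction energy in electronic energy between the minima at the two ends of the path at B3LYP-D3(BJ)/def2-SVP in the gas phase that comes to -57.4 kcal/mol.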